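`N#C[c:3]1cc[c:11]([O:10][CH2:7][CH:9]=[CH2:2])[cH:8][cH:1]1`

Let us start, as always, with the bonds. Two atoms that are unconnected in the reactant have to be joined: C8-C2 forms. One link has to go: O10-C7 breaks. Here is the whole change with its labels: `N#C[c:3]1cc[c:11]([O:10][CH2:7][CH:9]=[CH2:2])[cH:8][cH:1]1>>N#C[C:3]1=[CH:1][C@@H:8]([CH2:2][CH:9]=[CH2:7])[C:11](=[O:10])C=C1`.

Now read the reactant `N#C[c:3]1cc[c:11]([O:10][CH2:7][CH:9]=[CH2:2])[cH:8][cH:1]1` with me. O10 hangs on the ring carbon C11, and C8 is the ring neighbour of C11. On the other side of O10 you find the allyl chain, running C7, C9, C2. Count the atoms from C8 through C11, O10, C7 and C9 to C2, and you have six. So the reacting atoms close a ring of six atoms at the transition state, and the shape of that ring in the calculation is a boat.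

What else must shift? In the chain, C9-C2 drops to a single bond and C7-C9 rises to a double bond, so the allyl group arrives on C8 turned end for end. C11-O10 rises to a double bond, and the product `[CH2:7]=[CH:9][CH2:2][C@@H:8]1[CH:1]=[C:3](C#N)C=C[C:11]1=[O:10]` is a ring ketone in which C8 carries the allyl group and one hydrogen.

That leaves you with three questions. Do the two main bonds change together or one after the other? Where on the path does the transition state lie? And how high is the climb?

Two conventions come in here. For every word on how far a bond has come, by bond order is meant the Wiberg bond order in the IAO basis. For the heights, energies are given in electronic energy at B3LYP-D3(BJ)/def2-SVP in the gas phase, unless something else is named, and a barrier is counted from the minimum at the reactant end of the path.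

Now walk the path from the reactant end. Stop in the middle of the stretch and look at both contacts of the allyl chain, the one to oxygen and the one to the ring carbon: at 50% of the stretch of the path in which the bonds change the electronic energy at B3LYP-D3(BJ)/def2-SVP in the gas phase is 37.8 kcal/mol above the minimum at the reactant end of the path, with C8-C2 at 2.34 Å (bond order 0.27), O10-C7 at 2.18 Å (0.28).

Where is the top? The calculation says that the transition state lies at 57% of the stretch of the path in which the bonds change. How high is it? The calculation gives a 38.2 kcal/mol barrier in electronic energy above the minimum at the reactant end of the path at B3LYP-D3(BJ)/def2-SVP in the gas phase. On the same geometries, the second method gives a 45.2 kcal/mol barrier in electronic energy above the minimum at the reactant end of the path at ωB97M-V/def2-TZVP//B3LYP-D3(BJ)/def2-SVP in the gas phase.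

Go on toward the product end and keep your eye on the same two distances. What is left of the old link to oxygen, and what has become of the new one to the ring? Close to the end of the stretch you find this: at 98% of the stretch of the path in which the bonds change the electronic energy at B3LYP-D3(BJ)/def2-SVP in the gas phase is 25.8 kcal/mol above the minimum at the reactant end of the path, with C8-C2 at 1.69 Å (bond order 0.85), O10-C7 at 2.58 Å (0.02).

One question is still open, the one on sequence. Is there one? Yes, the calculation settles it: along the path O10-C7 changes before C8-C2.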